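At what point of its path does the saddle point of the step `C/[CH:5]=[N+:4](/C)[O-:9].FC(F)(F)[CH:3]=[O:2]>>C[C@H:5]1[N:4](C)[O:9][C@@H:3](C(F)(F)F)[O:2]1` lie, and where does that place it among the steps of its class?

Two bonds have to be made, C5-O2 and O9-C3, and neither exists in the starting molecules. Two more bonds change without being cut: C5-N4 drops to a single bond, and O2-C3 drops to a single bond. No bond has to be broken outright. One molecule is the nitrone `C/[CH:5]=[N+:4](/C)[O-:9]`. Its reacting chain runs from C5 through N4 to O9: C5 is double-bonded to N4, and N4 is singly bonded to O9. N4 bears a formal plus charge and O9 a formal minus charge. The other molecule is trifluoroacetaldehyde `FC(F)(F)[CH:3]=[O:2]`, in which O2 is double-bonded to C3. As drawn, from left to right, this step is a 1,3-dipolar cycloaddition of a nitrone to a carbonyl group.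

The groups at the reacting atoms can be read off the drawing. C5 bears one methyl group and one hydrogen. N4 bears a methyl group of its own. O9 bears no further group. C3 bears one hydrogen and the trifluoromethyl group, whose three fluorine atoms stand on the carbon next to C3. O2 bears no further group. The new bonds join the two molecules end to end: the carbon end of the nitrone, C5, goes to the oxygen of the carbonyl group, O2, and the oxygen end of the nitrone, O9, goes to the carbon of the carbonyl group, C3.

The product `C[C@@H:5]1[O:2][C@H:3](C(F)(F)F)[O:9][N:4]1C` is a five-membered ring of two carbons, two oxygens and one nitrogen. Going round it, the atoms run C5, N4, O9, C3, O2 and back to C5. N4 and O9 hold no formal charge there, and N4 still carries its methyl group. C5 and C3 are ring carbons with one hydrogen each, C5 with its methyl group and C3 with its trifluoromethyl group, and both are drawn as stereocentres. The path runs through an exo transition state. What is left to settle is how far C5-O2 and O9-C3 have come at that point of the path.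

Energies are electronic, at B3LYP-D3(BJ)/def2-SVP in the gas phase, counted from the complex of the two partners; how far a bond has come means the share made of its change in Wiberg bond order between the path's two ends. The step has a barrier of 9.8 kcal/mol and a reaction energy of -11.0 kcal/mol. The saddle point in numbers: C5-O2 2.07 Å (bond order 0.30) and O9-C3 1.74 Å (bond order 0.57). The 31 steps of its class, computed alike, have a median of 47% for how far the two forming bonds have come at the saddle point, and eight of ten lie between 44% and 49%; here it is 42% on the mean: this step lies under the lower end of that span. Cut in two at their median reaction energy, -6.6 kcal/mol, these steps stand so: the more downhill half has its saddle points at a median of 46%, the other half at 47%: within a point of each other: in this class the two halves do not part; this step is of the more downhill half. Three classes computed alike, in the order of their median reaction energies, each with that median and with the median of how far the bonds have come at its saddle points: a diimide reduction of an alkyne, 72 steps: -89.3 kcal/mol, 15%; a retro-Diels-Alder loss of dinitrogen from a 3,6-dihydropyridazine to a diene, 337 steps: -31.5 kcal/mol, 39%; this step's class, 31 steps: -6.6 kcal/mol, 47%. In this step's class the bonds have come within 3 points of the class's median in eight of ten or more of the steps: so much to allow for on a next step of the class.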